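`O=[S@@:6]1[CH2:7][CH:9]=[CH:1][CH2:2][O:4]1>>O=[S:6]=[O:4].[CH2:7]=[CH:9][CH:1]=[CH2:2]`

`O=[S@@:6]1[CH2:7][C:9](c2cccc(F)c2)=[CH:1][CH2:2][O:4]1>>O=[S:6]=[O:4].Fc1cccc([C:9](=[CH2:7])[CH:1]=[CH2:2])c1`

Read from left to right, both reactions drawn here are of one class: each is a retro-hetero-Diels-Alder loss of sulfur dioxide from a sultine to a diene.

The two reactants differ at C9 alone: the hydrogen member carries a hydrogen atom on that carbon, the 3-fluorophenyl member a 3-fluorophenyl group. Each reactant is a ring of six atoms, S6, C7, C9, C1, C2 and O4, closed through the O4-S6 bond. S6 bears a second oxygen atom outside the ring, and C9 and C1 are the two carbons of the ring's double bond. C7 and C2 are methylene carbons, C7 bonded to S6 and C2 to O4. In both reactions two ring bonds break, C7-S6 and C2-O4, and no two atoms unbonded in the reactant become bonded. The ring bonds that stay change in order: C7-C9 rises to a double bond, C1-C2 rises to a double bond, C9-C1 drops to a single bond, and O4-S6 rises to a double bond. The changed group is attached to C9, an atom in neither broken bond, and C9 stands next to C7, one end of the broken C7-S6 bond. Both reactions give sulfur dioxide, built from S6, O4 and the outer oxygen atom, and a diene with the carbon chain C7, C9, C1, C2. That diene is unsubstituted in the hydrogen member and bears the 3-fluorophenyl group on C9 in the 3-fluorophenyl member.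

The two barriers have the same kind of zero: the reactant at its lowest located minimum; two barriers that lie 1.0 kcal/mol or less apart count as too close to call; electronic energy and the gas phase apply to every barrier here; the geometries come from B3LYP-D3(BJ)/def2-SVP for both levels.

At B3LYP-D3(BJ)/def2-SVP one finds a barrier of 21.5 kcal/mol for the hydrogen member and of 19.1 kcal/mol for the 3-fluorophenyl member; the gap is 2.4 kcal/mol, and the lower barrier is the 3-fluorophenyl member's.

At ωB97M-V/def2-TZVP, the hydrogen member has a barrier of 26.0 kcal/mol and the 3-fluorophenyl member one of 23.3 kcal/mol: the two lie 2.7 kcal/mol apart, and the 3-fluorophenyl member has the lower barrier.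

The barriers move by +4.5 kcal/mol for the hydrogen member and by +4.2 kcal/mol for the 3-fluorophenyl member between B3LYP-D3(BJ)/def2-SVP and ωB97M-V/def2-TZVP: the gap (the 3-fluorophenyl member's barrier less the hydrogen member's) goes from -2.4 kcal/mol to -2.7 kcal/mol and so moves by 0.3 kcal/mol.

Taking the counted pairs of the class together, 240 pairs of 221 reactions, 5.6 kcal/mol is the median size of a barrier's move and 0.4 kcal/mol that of a gap's; eight of ten gaps move by 1.2 kcal/mol or less; of the 117 pairs whose gap is called at B3LYP-D3(BJ)/def2-SVP, the order at ωB97M-V/def2-TZVP is the same in 87, the reverse in 1 and too close to call in 29; the count takes in this pair too.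

Where a further pair of the class comes in, what the gap is at B3LYP-D3(BJ)/def2-SVP serves as the estimate at ωB97M-V/def2-TZVP, and eight of ten stay within 1.2 kcal/mol of that; against a gap's 0.4 kcal/mol, a barrier's own median move is 5.6 kcal/mol: twice as much or more; these numbers leave aside how near either level comes to the truth.

For this pair the gap's move is 0.3 kcal/mol: within the 1.2 kcal/mol that covers eight cases of ten; the pair's order holds: the 3-fluorophenyl member has the lower barrier at B3LYP-D3(BJ)/def2-SVP and at ωB97M-V/def2-TZVP.

How often such an estimate holds was counted on some computed cases of the class; for further cases it may hold less often.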